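Read off the drawing `CCC[CH2:4][OH:8].c1csc([CH:2]=[O:3])c1>>CCC[CH:4]=[O:8].c1csc([CH2:2][OH:3])c1`, the reacting atoms sit in two settings. C4 carries a propyl chain, the hydroxyl oxygen O8 and the hydrogen H4, and O8 carries H8. C2 is the aldehyde carbon, double-bonded to O3. The thiophene ring has five ring atoms, one of them sulfur. C2 stands on the ring carbon next to sulfur. On the right of the arrow, the former H4 stands on C2 and the former H8 on O3. Two bonds form, H4-C2 and H8-O3, and two break, H4-C4 and O8-H8. As drawn, C4-O8 rises to a double bond and C2-O3 drops to a single bond.

The step drawn here, read from left to right, is an uncatalysed transfer of two hydrogens from an alcohol to a carbonyl group.

The forecaster reasoned that the carbon-hydrogen bond at C4 would be strong and that the thiophene ring would make C2 a less willing acceptor. It concluded that moving H4 would be the costly part and would fix the barrier. The forecaster thought the proton hop between O8 and O3 would be easy, so that O8-H8 should change before H4-C4. It reasoned that all of this should run in one motion through a single transition state with no discrete intermediate. The forecaster expected that transition state to sit midway between the two sides because the exchange should be close to thermoneutral.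

Turning to the calculation, unless something else is named, an energy here is an electronic energy at B3LYP-D3(BJ)/def2-SVP in the gas phase and a barrier is counted from the complex of the two partners. Charges are IAO charges and bond orders are Wiberg bond orders in the IAO basis.

The atoms to watch are H4 and H8, each between its old partner and its new one. 5% of the way along the stretch of the path in which the bonds change, the electronic energy at B3LYP-D3(BJ)/def2-SVP in the gas phase lies 6.6 kcal/mol above the complex of the two partners; H4-C2 measures 2.01 Å (bond order 0.04), H8-O3 measures 1.65 Å (0.10), H4-C4 measures 1.11 Å (0.90), O8-H8 measures 0.98 Å (0.77).

Where does the transition state lie? The transition state lies at 57% of the stretch of the path in which the bonds change. The blind forecast that the transition state would be central holds: judged by how far the bond changes have come at the transition state, 53% on average (under 40% early, over 60% late), the transition state is central; the per cent of the stretch says where it lies on the way, which is another measure.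

How high is the barrier? The calculation arrives at a barrier that comes to 35.0 kcal/mol above the complex of the two partners, in electronic energy at ωB97M-V/def2-TZVP//B3LYP-D3(BJ)/def2-SVP in the gas phase. Beside it stands a barrier that comes to 29.3 kcal/mol above the complex of the two partners, in electronic energy at B3LYP-D3(BJ)/def2-SVP in the gas phase. The blind forecast of 35.0 kcal/mol for the barrier in electronic energy above the complex of the two partners at B3LYP-D3(BJ)/def2-SVP in the gas phase turned out 5.7 kcal/mol too high.

Do the bonds change together or one after the other? Along the path H8-O3 and H4-C2 change together. The bonds that break are O8-H8 and H4-C4. O8-H8 is half changed at 56% of the stretch of the path in which the bonds change, and H4-C4 is half changed at 57% of that stretch. The blind forecast that O8-H8 would change before H4-C4 along the path stays open: the calculation does not settle it. As to the form of the path, the forecast that the path would run in one stage holds: the path has a single stage.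

Past the transition state, the atoms to read are again H4 and H8, now against C4 and O8 as well as C2 and O3. 74% of the way along the stretch of the path in which the bonds change, the electronic energy at B3LYP-D3(BJ)/def2-SVP in the gas phase lies 20.1 kcal/mol above the complex of the two partners; H4-C2 measures 1.14 Å (bond order 0.78), H8-O3 measures 1.00 Å (0.69), H4-C4 measures 1.63 Å (0.14), O8-H8 measures 1.44 Å (0.18). At 74% of that stretch the path is not yet at its end: the energy there lies 19.2 kcal/mol above the minimum at the product end of the path. The step has a reaction energy that comes to 0.9 kcal/mol between the minima at the two ends of the path, in electronic energy at B3LYP-D3(BJ)/def2-SVP in the gas phase.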